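Start at the board, with the groups on and next to the reacting atoms: `[CH:6]#[N+:7][NH-:3].COB(OC)[C:9]#[CH:2]>>COB(OC)[c:9]1[cH:6][n:7][nH:3][cH:2]1`. What do you find on the alkyne? C9 carries a boron atom with two methoxy groups, and C2, the other end of the triple bond, carries one hydrogen. What about the other partner? It is a chain of three atoms. C6 carries one hydrogen and is triple-bonded to N7. N7 carries no hydrogen and bears a formal positive charge, and N3 carries one hydrogen and bears a formal negative charge. These two charged atoms are neighbours, joined by the single bond N7-N3.

Now look across the arrow. Which atoms are newly joined? The product has C6 bonded to C9 and N3 bonded to C2, so the two ends of the chain meet the two ends of the alkyne. Two bonds form, C6-C9 and N3-C2, in the same step. Does anything leave? Nothing does: every atom of both partners is in the product. The drawn product holds a ring of five atoms, a pyrazole, which runs C9, C6, N7, N3, C2 and back to C9. The triple bonds C6-N7 and C9-C2 of the partners are ring bonds in the product, and the formal charges of the chain are gone from the drawing. The boron group stays outside the ring, as a substituent on C9.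

At the saddle point the reacting atoms form a ring of five atoms. How high is the barrier to it?

No structure was relaxed in a solvent: each number there rests on single points at the gas-phase geometries and is set against the gas phase; energies are electronic, at B3LYP-D3(BJ)/def2-SVP, the barrier counted from the complex of the two partners; 0.5 kcal/mol or less counts as about the same. For this ring closure the calculation finds a barrier of 7.7 kcal/mol in the gas phase. On both sides of the arrow, C9 carries the boron group. The conductor-like model raises the barrier by 1.4 kcal/mol in acetonitrile and raises it by 0.8 kcal/mol in toluene. N3 likewise carries its hydrogen on both sides of the arrow. SMD raises the barrier by 1.0 kcal/mol in acetonitrile and raises it by 0.3 kcal/mol in toluene: the second counts as about the same as in the gas phase. Which of the two continuum models is used, the conductor-like one or SMD, moves the barrier by no more than 0.5 kcal/mol for either solvent. Charges are IAO charges. The labelled atoms are the chain atoms C6, N7 and N3 and the alkyne carbons C9 and C2: at them C6-C9 and N3-C2 form, and C6-N7, N7-N3 and C9-C2 are the bonds whose order changes. The labelled atoms bear 0.20 e less charge, whatever its sign, at the transition state than at the reactant end of the path. Take 100 steps computed alike whose labelled atoms bear over 0.10 e less charge, signs aside, at the transition state: acetonitrile in the conductor-like model lowers the barrier in 31 of them, leaves it about the same in 36 and raises it in 33; this step is among the 33 with the higher barrier; in SMD acetonitrile raises this step's barrier.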